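`C1CC([CH2:2]/[CH:5]=[CH:4]\[CH:1]=[CH:10]/[CH:3]=[CH2:8])C1>>C1CC(/[CH:2]=[CH:5]/[CH:4]=[CH:1]\[CH:10]=[CH:3]/[CH3:8])C1`

`CC(C)O[CH2:2]/[CH:5]=[CH:4]\[CH:1]=[CH:10]/[CH:3]=[CH2:8]>>CC(C)O/[CH:2]=[CH:5]/[CH:4]=[CH:1]\[CH:10]=[CH:3]/[CH3:8]`

The two reactions shown share their class: either one, taken from left to right as drawn, is a [1,7]-sigmatropic hydrogen shift.

The single change between the two reactions is the group on C2: a cyclobutyl ring, bonded through a ring carbon, in the cyclobutyl member, and an isopropoxy group, bonded through its oxygen, in the isopropoxy member. Each left-hand side is an open chain of seven carbons in the sequence C2, C5, C4, C1, C10, C3, C8, with three double bonds; C2 is a saturated carbon bearing H2, and C8 is a methylene end. Each right-hand side has the same chain with three double bonds, and C8 is a methyl end bearing the former H2. In both reactions the H2-C8 bond forms and the H2-C2 bond breaks. C2-C5, C4-C1 and C10-C3 each rise to a double bond, whereas C5-C4, C1-C10 and C3-C8 each drop to a single bond. The changed group is attached directly to C2 on both sides, an atom whose bonds change: C2 holds H2 on the left-hand side and is one end of the C2-C5 double bond on the right-hand side.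

At neither level is a structure relaxed again: reactants and products stand as optimised at B3LYP-D3(BJ)/def2-SVP; one definition serves both members: right-hand side less left-hand side, taken between the reactant and the product, each at its lowest located minimum; the reaction energies compared are electronic ones, for the gas phase; lower means more negative or less positive, and a lower member is named only where the two differ by more than 1.0 kcal/mol. The cyclobutyl member's reaction energy at B3LYP/def2-SVP amounts to -4.7 kcal/mol, the isopropoxy member's to -9.9 kcal/mol; the difference comes to 5.2 kcal/mol, and the lower value belongs to the isopropoxy member. The reaction energies at B3LYP-D3(BJ)/def2-SVP are -3.4 kcal/mol (the cyclobutyl member) and -9.4 kcal/mol (the isopropoxy member), so that the isopropoxy member lies 6.0 kcal/mol lower. The difference, the isopropoxy member's reaction energy less the cyclobutyl member's, is what a formal exchange would cost or give: the isopropoxy member's reaction forwards together with the cyclobutyl member's backwards. On going from B3LYP/def2-SVP to B3LYP-D3(BJ)/def2-SVP the reaction energy of the cyclobutyl member shifts by +1.3 kcal/mol, the one of the isopropoxy member by +0.5 kcal/mol; with its sign, the difference is -5.2 kcal/mol before and -6.0 kcal/mol after the change, 0.8 kcal/mol apart. The count for this class covers 164 pairs built from 66 reactions: signs aside, the median is 1.1 kcal/mol for a reaction energy's shift and 0.3 kcal/mol for a difference's change, and 0.7 kcal/mol bounds the change in eight pairs out of ten; of 92 pairs with a lower member at B3LYP/def2-SVP, that member is still the lower at B3LYP-D3(BJ)/def2-SVP in 82, the other one in none, and the call is too close in 10; that count includes this pair. Given a further pair from this class, estimate the difference at B3LYP-D3(BJ)/def2-SVP by the one at B3LYP/def2-SVP; eight times out of ten the two lie within 0.7 kcal/mol; the lower member stays the lower in 82 of 92 pairs that can be ranked; single reaction energies are shifted at least twice as much, 1.1 kcal/mol against 0.3 kcal/mol in the median; the 0.7 kcal/mol reflects how the differences scatter, not how accurate either level is. Held against that rule, this pair's difference changes by 0.8 kcal/mol, outside the rule's 0.7 kcal/mol; and the isopropoxy member keeps the lower reaction energy from B3LYP/def2-SVP to B3LYP-D3(BJ)/def2-SVP.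

How often such an estimate holds was counted on some computed cases of the class; for further cases it may hold less often.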